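How high is the barrier to turning the fluorinated benzene ring about its bond to the fused ring system in this molecule? The molecule in question is `[cH:7]1[c:5](-[c:8]2[n:4]3c(cn[n:9]2)c(-c2ccccc2F)c(OCc2n(C)ncn2)[n:1]3)[c:2]([F:6])ccc1F`. The source of energies and geometries is OrbMol v2, a neural network potential. Starting from the methyl group, we find it on a nitrogen of a five-membered triazole ring, and a methylene carbon links that ring through an oxygen to the five-membered ring of the central fused system. That five-membered ring also carries a fluorophenyl group, and it shares N4 and a carbon with a six-membered ring. N4 is bonded to N1 in the five-membered ring and to C8 in the six-membered ring, and C8 is bonded to N9 as well. The moving part is the bond C8-C5, which ties C8 to a benzene ring carrying two fluorines. Start and end are drawn alike, and the turn about this bond is the whole of the motion. The step is a turn about the bond that joins two aromatic rings, through the plane. Next to the axis, C2 bears a fluorine, C7 bears a hydrogen, N4 belongs to a fused ring and N9 is bare. The potential mimics ωB97M-V with def2-TZVPD. The drawing leaves these questions open. Which edge of the benzene ring meets which edge of the fused system on the way through? How far do the two ring planes turn? Which contacts tighten, and do the bond C8-C5 or the angle at C5 give way? What does the passage cost, and where does the end lie against the start? First the shape. At the saddle point N4 faces C7 and N9 faces C2. The angle between the two ring planes reads 2° in the transition state, against about 55° at the start and about 55° at the end. The torsion N4-C8-C5-C2 measures -177° in the transition state. At the transition state, where N4 meets C7, N1···H7 is down to 2.10 Å. On the edge where N9 faces C2, the closest contact at the transition state is N9···F6 at 2.56 Å. The angle C8-C5-C7 reads 123° in the transition structure, against 121° at the start and 121° at the end. At the saddle point C8-C5 is 1.49 Å; it is 1.48 Å at the start and 1.48 Å at the end. Now the energies. Gas-phase electronic energy is meant, measured from the starting minimum, except where stated. The path crosses a saddle point 4.7 kcal/mol above the start in electronic energy, and the same passage carries a free energy barrier of 5.1 kcal/mol at 298 K (low modes treated after Grimme). The path started from a single initial conformer. The step ends 1.2 kcal/mol above its start in electronic energy. In free energy at 298 K, the end minus the start is 0.6 kcal/mol. The end minimum faces a barrier of 3.5 kcal/mol in electronic energy for the way back. A second flat form, N4 beside C2, was left out.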